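What could the forecaster see? Only the drawn structures, the list of bonds that change, the method and the question. It saw no energy and no distance from the calculation. I start from the same place.

The reactant is `C/[CH:4]=[CH:1]\[CH2:5][O:3]/[CH:8]=[CH:9]/C1OCCO1`. The product is `C[C@@H:4]([CH:1]=[CH2:5])[C@@H:9](C1OCCO1)[CH:8]=[O:3]`. I trace the chain of reacting atoms: C4, C1, C5, O3, C8, C9. C4 carries a methyl group. C9 carries the dioxolane ring, which has five atoms as drawn. O3-C5 breaks. C9-C4 forms. C8-O3 rises to a double bond, and that gives the aldehyde. C5-C1 rises to a double bond, and that gives the vinyl end. C9-C8 drops to a single bond. C1-C4 drops to a single bond. At the saddle point the reacting atoms make a ring of six atoms, in the boat shape. That much I can read off.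

Now the forecast. The forecaster reasoned from a chair path as its base value for the barrier. It thought the boat should cost something on top of that. The forecaster argued that the acetal group on C9 would steady negative charge on the oxygen-bearing fragment, and that the methyl group on C4 would steady positive charge on the allyl fragment. It reasoned that these two effects would roughly cancel the extra cost of bringing the two substituents near each other. On the geometry, the forecaster expected the carbon-oxygen bond to be stretched while the new carbon-carbon bond would still be long. It thought the boat would keep the carbon ends apart. The forecaster judged that both bonds would stand roughly midway between their reactant and product values, so it guessed a central transition state.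

I move to the computed structure, bond by bond. I take the breaking bond as my starting point. The optimised reactant end has O3-C5 measuring 1.43 Å at the reactant end of the path. The saddle point shows O3-C5 measuring 2.00 Å at the transition state. For this distance, the forecast of 1.95 Å for O3-C5 was 0.05 Å too short, which counts as a hit.

Next the forming bond. The same structure has C9-C4 measuring 2.48 Å. The finished bond appears as C9-C4 measuring 1.53 Å at the product end of the path. The blind forecast of 2.25 Å for C9-C4 at the transition state was 0.23 Å too short.

Is it a true saddle point? The frequency analysis returns a single imaginary frequency of 391i cm-1. In that mode, of the stretching of the two forming and breaking bonds in the imaginary mode, O3-C5 makes up 58%.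

How far has each bond come? I need a yardstick, and I fix it once: the bond orders are of Wiberg's kind, in the IAO basis and the charges are IAO charges, at B3LYP-D3(BJ)/def2-SVP. By it I find O3-C5 with a bond order of 0.37 at the transition state and C9-C4 with a bond order of 0.24. As shares of the whole change, O3-C5 stands at 60% of its change in bond order, and C9-C4 stands at 25% of its change in bond order. So C9-C4 is less far along than the forecaster guessed when it put both bonds roughly midway. The four bonds that only change order come next. In the calculation there are C8-O3 with a bond order of 1.42 and C5-C1 with a bond order of 1.42. The other pair reads as C9-C8 with a bond order of 1.50 and C1-C4 with a bond order of 1.51. For the two bonds that form and break, the two forming and breaking bonds have made 42% of their change in bond order on average. On where the saddle point lies along the way: the blind forecast that the transition state would be central holds: the saddle point is central.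

The charge on the oxygen is worth one look. O3 carries a charge of -0.32 e on O3 at the reactant end of the path and then a charge of -0.43 e on O3 at the transition state.

Now the energies. A convention is set before any of them: unless something else is named, an energy here is an electronic energy with zero-point energy at PBE0-D3(BJ)/def2-SVP on geometries from B3LYP-D3(BJ)/def2-SVP in the gas phase, and a barrier is counted from the reactant at its lowest located minimum. The overall change comes out as a -15.9 kcal/mol reaction energy in electronic energy with zero-point energy between the separate, relaxed molecules of the two sides at PBE0-D3(BJ)/def2-SVP//B3LYP-D3(BJ)/def2-SVP in the gas phase. The climb to the boat saddle point is a 32.5 kcal/mol barrier in electronic energy with zero-point energy above the reactant at its lowest located minimum at PBE0-D3(BJ)/def2-SVP//B3LYP-D3(BJ)/def2-SVP in the gas phase. And the height: the blind forecast of 33.0 kcal/mol for the barrier in electronic energy with zero-point energy above the reactant at its lowest located minimum at PBE0-D3(BJ)/def2-SVP//B3LYP-D3(BJ)/def2-SVP in the gas phase was 0.5 kcal/mol too high, which counts as a hit.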